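`C=C/[CH:9]=[N+:4](/C)[CH2-:2].c1cncc([C:5]#[CH:3])c1>>C=C[C@@H:9]1[N:4](C)[CH2:2][CH:3]=[C:5]1c1cccnc1`

`C=C/[CH:9]=[N+:4](/C)[CH2-:2].CO[C:5]#[CH:3]>>C=C[C@@H:9]1[N:4](C)[CH2:2][CH:3]=[C:5]1OC`

The two reactions shown share their class: either one, taken from left to right as drawn, is a 1,3-dipolar cycloaddition of an azomethine ylide to an alkyne.

Same in the 3-pyridyl member and the methoxy member: the azomethine ylide on the left-hand side, with a vinyl group on C9, a methyl group on N4, a formal plus charge on N4 and a formal minus charge on C2. Its partner in each case is an alkyne with a hydrogen on C3. The right-hand side of each is one neutral molecule, a five-membered ring made up of C9, N4, C2, C3 and C5. Two bonds form, C9-C5 and C2-C3. No bond is gone outright. C9-N4 drops to a single bond, and C5-C3, a triple bond on the left-hand side, is a double bond on the right-hand side. The formal charges on N4 and C2 are gone. The one group that differs is the substituent on C5. In the 3-pyridyl member it is a 3-pyridyl group, joined through a ring carbon; in the methoxy member it is a methoxy group, joined through its oxygen. On both sides it sits directly on C5, an atom whose bonds change: on the left at the end of the triple bond, on the right on the ring, with C9 and C3 as neighbours.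

Either member's reaction energy is a difference between the separate, relaxed molecules of the two sides: right-hand side less left-hand side; lower means more negative or less positive, and a lower member is named only where the two differ by more than 1.0 kcal/mol; the reaction energies compared are electronic ones, from the single level B3LYP-D3(BJ)/def2-SVP; structures are not part of the comparison: reactants and products are the gas-phase ones in both media.

The 3-pyridyl member's reaction energy in the gas phase amounts to -77.8 kcal/mol, the methoxy member's to -87.3 kcal/mol; the methoxy member's reaction energy is the lower of the two, by 9.5 kcal/mol.

For the reaction energy in a conductor-like polarizable continuum model of acetonitrile the calculation returns -74.1 kcal/mol for the 3-pyridyl member and -82.6 kcal/mol for the methoxy member; the two differ by 8.5 kcal/mol, with the methoxy member the lower.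

Run the methoxy member's reaction forwards and the 3-pyridyl member's backwards, on paper: the energy of that exchange is the methoxy member's reaction energy less the 3-pyridyl member's.

Between the gas phase and the conductor-like model of acetonitrile the shifts in reaction energy are +3.7 kcal/mol for the 3-pyridyl member, +4.7 kcal/mol for the methoxy member; the difference between the two changes by 1.0 kcal/mol, from -9.5 kcal/mol to -8.5 kcal/mol.

In this class, where 545 pairs of 374 reactions are counted, a pair's difference changes by a median of 0.8 kcal/mol, against 4.2 kcal/mol for a reaction energy alone, both as sizes; in eight pairs out of ten the change is 1.5 kcal/mol or less; 468 pairs can be ranked in the gas phase, and in the conductor-like model of acetonitrile the ranking is unchanged in 444, reversed in none and lost, as too close, in 24; this pair was itself counted.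

For one more pair from the class, carry the difference in the gas phase over unchanged; eight times out of ten the difference in the conductor-like model of acetonitrile lies within 1.5 kcal/mol of that; the ranking is kept in 444 of 468 ranked pairs; single reaction energies are shifted at least twice as much, 4.2 kcal/mol against 0.8 kcal/mol in the median; the accuracy of the continuum model is not what these counts test.

Carried over unchanged, this pair's difference would be off by 1.0 kcal/mol, within the 1.5 kcal/mol allowed; the ranking is the same both times: the methoxy member lies lower in the gas phase and in the conductor-like model of acetonitrile.

How often such an estimate holds was counted on some computed cases of the class; for further cases it may hold less often.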